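Which bonds change in the step `N=[C:9]=[CH2:3].[H]/N=[C:5](/C#N)[NH2:2]>>[H]/N=[C:9](/[CH2:3]/[C:5](C#N)=N\[H])[NH2:2]`, and how high is its barrier? As drawn, C9 is the middle carbon of a three-atom chain: it has a double bond to the methylene end C3 and a double bond to an imine nitrogen bearing one hydrogen. C5, in the other molecule, bears the cyano group, an imine nitrogen with one hydrogen and the amino nitrogen N2. The steps classed with this one are steps that start from two molecules, taken from a public data set and computed anew; they share one pattern of bonds with it: a carbon-carbon bond forms, a carbon-nitrogen bond forms, a carbon-nitrogen bond breaks and a carbon-carbon double bond becomes a single bond. For the class it counts which bonds change and which of them share an atom, nothing else in the molecules; no member has more than 10 non-hydrogen atoms. The molecule holding C9 is ketenimine, and the one holding C5 is an amidine with a cyano group on its carbon. Two bonds form: C3-C5 forms between the methylene end and the amidine carbon, and C9-N2 forms between the amino nitrogen and the middle carbon of the chain. C5-N2 breaks, and C3-C9 drops to a single bond. At the saddle point the reacting atoms C3, C5, N2 and C9 form a ring of four atoms. In the product C3 is a methylene link between C9 and C5, C9 bears the amino group N2 as part of a new amidine unit, and C5 is an imine carbon bonded to C3. In this class two molecules meet at the saddle point; its barriers here are measured from the separated molecules, at B3LYP-D3(BJ)/def2-SVP, gas phase, on that level's own geometries and harmonic frequencies. At absolute zero the vibrations still hold energy, the zero-point energy; its change up to the saddle point corrects the electronic barrier. This step has an electronic barrier of 45.3 kcal/mol; with zero-point energy it stands at 47.6 kcal/mol: a correction of +2.3 kcal/mol. 210 steps counted for the class: a median correction of +1.1 kcal/mol, four in five between +0.3 kcal/mol and +1.9 kcal/mol; this step's correction lies over that range. The rule to carry over: electronic barrier plus 1.1 kcal/mol gives the barrier with zero-point energy, within 0.8 kcal/mol for at least four in five counted steps. Applied here the rule yields 46.4 kcal/mol, the calculation 47.6 kcal/mol; that leaves 1.2 kcal/mol, which is outside the margin.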